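A: The step as drawn is `c1cncc([C:4]2=[CH:8][C@H:9]3CC[C@@H:6]2[C:3]3=[O:7])c1>>[O+:7]#[C-:3].c1cncc([C:4]2=[CH:6]CC[CH:9]=[CH:8]2)c1`, and the groups on the labelled atoms can be read straight off it: C3 is a ketone carbon carrying O7, C6 and C9 are bridgehead carbons with one hydrogen each, C8 is an alkene carbon with one hydrogen, and C4, its alkene partner, carries a pyridine ring.

B: How are those atoms linked?

A: C3 is bonded to C6, C9 and O7, so the carbonyl group forms a one-carbon bridge. C6 is bonded to C4, C4 to C8, and C8 to C9. Two methylene groups also join C6 and C9.

B: Which rings does that make?

A: The carbons outside the bridge make a six-membered ring. C3 closes one five-membered ring through the alkene carbons and another through the methylene groups.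

B: And on the product side?

A: The right-hand side holds carbon monoxide and a six-membered ring with two carbon-carbon double bonds, and the pyridine ring is still on C4. The carbonyl carbon has left the skeleton, so C9-C3 and C6-C3 break. No new bond forms between separate atoms.

B: That leaves the old alkene. Where do the double bonds go?

A: C8-C4 drops to a single bond. C9-C8 rises to a double bond, and C4-C6 rises to a double bond. The product ring is a conjugated diene with the pyridine ring on one of its inner carbons.

B: And the oxygen?

A: O7 stays on C3. Drawn double in the ketone, C3-O7 is drawn triple in carbon monoxide, with a formal plus on oxygen and a formal minus on carbon.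

B: So one molecule gives two, and the six-membered ring keeps all its atoms.

A: Energies are electronic, at B3LYP-D3(BJ)/def2-SVP; the barrier is counted from the minimum at the reactant end of the path; each number in a solvent rests on single points at the gas-phase geometries and is set against the gas phase; 0.5 kcal/mol or less counts as about the same.

B: For this step the calculation finds a barrier of 34.8 kcal/mol in the gas phase.

A: In the conductor-like model acetonitrile raises the barrier by 1.8 kcal/mol and toluene raises it by 1.0 kcal/mol.

B: In SMD acetonitrile raises the barrier by 2.7 kcal/mol and toluene raises it by 2.0 kcal/mol.

A: Between the conductor-like model and SMD the barrier differs most for toluene: by 1.0 kcal/mol, SMD's being the higher.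

B: The charges are IAO charges.

A: The labelled atoms are the carbonyl carbon C3 and its oxygen O7, the bridgehead carbons C6 and C9, and the alkene carbons C4 and C8; C9-C3 and C6-C3 break, C9-C8 and C4-C6 rise to double bonds, C8-C4 drops to a single bond, and C3-O7 is drawn triple in the product.

B: Signs aside, the labelled atoms bear 0.43 e less charge at the transition state than at the reactant end of the path.

A: In every 100 of the 7,221 steps computed alike whose labelled atoms bear over 0.10 e less charge, signs aside, at the transition state, acetonitrile in the conductor-like model lowers the barrier in 31, raises it in 32 and leaves it about the same in 37: this step belongs to the 32 with the higher barrier; in SMD acetonitrile raises this step's barrier.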